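`Fc1c(F)c(F)c(/[C:2]([CH:5]=[CH2:6])=[CH:4]/[CH:11]=[CH:7]\[CH3:3])c(F)c1F>>Fc1c(F)c(F)c([C:2](=[CH:5]/[CH3:6])/[CH:4]=[CH:11]\[CH:7]=[CH2:3])c(F)c1F`

`CCOC(=O)/[C:2]([CH:5]=[CH2:6])=[CH:4]/[CH:11]=[CH:7]\[CH3:3]>>CCOC(=O)[C:2](=[CH:5]/[CH3:6])/[CH:4]=[CH:11]\[CH:7]=[CH2:3]`

Read from left to right, both reactions drawn here are of one class: each is a [1,7]-sigmatropic hydrogen shift.

Both reactions run on the same seven-carbon chain, a conjugated triene with a methyl group at one end and a vinyl group at the other. Walking along the chain from the methyl carbon, a chemist meets C3, C7, C11, C4, C2, C5 and C6, and the reactant has its double bonds at C7-C11, C4-C2 and C5-C6. C3 carries H3 as one of its three hydrogens, and C6 is the terminal methylene carbon. H3 leaves C3 and lands on C6, at the far end of the chain: the C3-H3 bond breaks and the C6-H3 bond forms. The double bonds shift along the chain in the same step. C3-C7, C11-C4 and C2-C5 each rises to a double bond; C7-C11, C4-C2 and C5-C6 each drops to a single bond. The one group that is changed stands on C2. In the pentafluorophenyl member, C2 carries a benzene ring with five fluorines on it; in the ethoxycarbonyl member, C2 carries the carbonyl carbon of an ethyl ester. C2 is an inner atom of the chain, two bonds from C6 and four bonds from C3, and it holds no bond to H3 at either end of the reaction. Each product is again a conjugated triene, with the methyl group now on C5 through C6, a vinyl group made of C7 and C3, and the changed group still on C2.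

Both members' barriers are counted from the reactant at its lowest located minimum; the energies in both media rest on the geometries optimised in the gas phase; the kind of energy and the level stay the same throughout: electronic energy, at B3LYP-D3(BJ)/def2-SVP; which barrier is the lower is said only for gaps over 1.0 kcal/mol.

The pentafluorophenyl member comes to a barrier of 22.5 kcal/mol in the gas phase, the ethoxycarbonyl member to one of 20.7 kcal/mol: the ethoxycarbonyl member has the lower barrier, by 1.8 kcal/mol.

In a conductor-like polarizable continuum model of toluene the calculation gives 22.9 kcal/mol for the pentafluorophenyl member and 20.9 kcal/mol for the ethoxycarbonyl member; the ethoxycarbonyl member's is the lower by 2.0 kcal/mol.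

The pentafluorophenyl member's barrier moves by +0.4 kcal/mol from the gas phase to the conductor-like model of toluene, the ethoxycarbonyl member's by +0.2 kcal/mol; taken as the ethoxycarbonyl member's barrier less the pentafluorophenyl member's, the gap is -1.8 kcal/mol in the gas phase and -2.0 kcal/mol in the conductor-like model of toluene, a move of 0.2 kcal/mol.

Across 164 counted pairs of 66 reactions in this class, a barrier's move has a median size of 0.3 kcal/mol, a gap's move one of 0.1 kcal/mol, and eight of ten gaps move by no more than 0.3 kcal/mol; 102 of the pairs have a gap that is called in the gas phase: in the conductor-like model of toluene the order is kept in 98 of these, turned round in none and too close to call in 4; this pair is among those counted.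

Where a further pair of the class comes in, the estimate of the gap in the conductor-like model of toluene is the gap in the gas phase, to within 0.3 kcal/mol in eight cases of ten; the barriers themselves move at least twice as far: 0.3 kcal/mol in the median against 0.1 kcal/mol; what is counted is what the change of medium does to a pair's gap, not the error of the continuum model.

Worked on this pair: a move of 0.2 kcal/mol, within the allowance of 0.3 kcal/mol; and the order stands: the lower barrier is the ethoxycarbonyl member's in the gas phase and in the conductor-like model of toluene.

How often such an estimate holds was counted on some computed cases of the class; for further cases it may hold less often.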